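A: How high is the barrier of this step? As drawn: `c12c(cccc1)sc(n2)SCC(N(c1[c:2]c(ccc1Cl)C(O)=O)C[CH:7]=[CH2:4])=O>>n1c2c(sc1SCC(N1c3c(Cl)ccc([c:2]3[CH2:4][CH:7]C1)C(=O)O)=O)cccc2`.

B: What is the radical centre?

A: C2, an aryl carbon. Its two ring neighbours carry the carboxylic acid group and the nitrogen, and chlorine stands on the ring carbon next to that nitrogen.

B: And the nitrogen?

A: It bears the allyl group, with C7 as the inner alkene carbon and C4 as the terminal methylene. It also bears an amide carbonyl whose chain runs through sulfur to a fused ring system.

B: Which bonds change?

A: C4-C2 forms, and C4-C7 turns into a single bond. The new ring holds C2, C4, C7, the methylene on nitrogen, the nitrogen and the aryl carbon bearing it. In the product, C7 is a ring carbon carrying the radical.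

A: This is a six-membered ring closure by an aryl radical onto an allyl group.

B: How far apart are C4 and C2 in the transition state, and what does C4-C7 look like there?

A: The transition state shows a C4-C2 distance of 2.39 Å at the saddle and a C4-C7 distance of 1.34 Å in the transition state.

B: What about C4-C7 in the reactant, and both bonds in the product?

A: The reactant has C4-C7 of length 1.32 Å at the path's start. The product has C4-C7 of length 1.49 Å at the path's end and a C4-C2 distance of 1.52 Å in the path's last minimum.

B: Now the energy. What is the barrier?

A: For the energy, the measure is gas-phase electronic energy, from the minimum on the reactant side. The energies and geometries rest on a neural network potential named OrbMol v2. This step has a 1.6 kcal/mol barrier. The path began from a single starting conformer.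

B: Where does the step finish?

A: It comes out with a reaction energy that comes to -38.0 kcal/mol from start to end of the path. The potential imitates ωB97M-V in def2-TZVPD.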